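`COC[N+:5]([BH-:1](C)C)=[C:7](C)C>>COC[N:5]([B:1](C)C)[CH:7](C)C`

`C[BH-:1](C)[N+:5](C(F)F)=[C:7](C)C>>C[B:1](C)[N:5](C(F)F)[CH:7](C)C`

Each of the two reactions drawn here, read from left to right, is a hydride shift from boron to carbon in the Lewis adduct of a borane and an imine.

The single change between the two structures is the group on N5: the methoxymethyl member has a methylene carbon bearing a methoxy group there, and the difluoromethyl member has a carbon bearing two fluorine atoms and one hydrogen. The rest of the two structures is identical. In each reactant, B1 is bonded to two methyl groups, to H1 and to N5, and it carries a formal negative charge. N5 carries a formal positive charge and is double-bonded to C7, which bears two methyl groups. In both reactions, H1-C7 forms and B1-H1 breaks, while C7-N5 drops to a single bond. A single line joins B1 to N5 on both sides of each arrow. The changed group is attached to N5, an atom of C7-N5 and the neighbour of both B1 and C7, and none of the group's own bonds forms or breaks. Each product is an uncharged aminoborane. B1 has three neighbours, namely two methyl groups and N5. C7 bears the former H1 and two methyl groups, making an isopropyl group on N5, and N5 also carries the methoxymethyl or difluoromethyl group.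

No structure is optimised anew in the solvent model: the geometries are the gas-phase ones; the numbers compared are electronic energies at B3LYP-D3(BJ)/def2-SVP; two barriers that lie 1.0 kcal/mol or less apart count as too close to call; the two barriers have the same kind of zero: the reactant at its lowest located minimum. The barriers in the gas phase are 23.9 kcal/mol for the methoxymethyl member and 20.7 kcal/mol for the difluoromethyl member: the two lie 3.2 kcal/mol apart, and the difluoromethyl member has the lower barrier. In a conductor-like polarizable continuum model of toluene, the methoxymethyl member has a barrier of 24.9 kcal/mol and the difluoromethyl member one of 21.4 kcal/mol; between the two lies a gap of 3.5 kcal/mol, the difluoromethyl member being the lower. With the change of medium the methoxymethyl member's barrier moves by +1.0 kcal/mol and the difluoromethyl member's by +0.7 kcal/mol; with its sign, as the difluoromethyl member's barrier less the methoxymethyl member's, the gap reads -3.2 kcal/mol and then -3.5 kcal/mol: a move of 0.3 kcal/mol. With 115 pairs of 80 reactions of this class counted, 1.4 kcal/mol is the median size of a barrier's move and 0.3 kcal/mol that of a gap's; eight of ten gaps move by 0.6 kcal/mol or less; 75 of the pairs have a gap that is called in the gas phase: in the conductor-like model of toluene the order is kept in 71 of these, turned round in none and too close to call in 4; this pair is one of those counted. Turning to a further pair of the class, the gap in the gas phase carries over to the conductor-like model of toluene as it is, within 0.6 kcal/mol in eight cases of ten; a single barrier is another matter: its median move, 1.4 kcal/mol, is at least twice the gap's, 0.3 kcal/mol; none of these numbers says how accurate the continuum model is. With 0.3 kcal/mol, the move of this pair's gap lies within the allowance of 0.6 kcal/mol; the order of the two holds, with the difluoromethyl member the lower in the gas phase as in the conductor-like model of toluene.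

How often such an estimate holds was counted on some computed cases of the class; for further cases it may hold less often.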